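Question: which bonds change when this one molecule gives two?

As drawn in `C#[C:5][CH2:6][O:4][C:9](=O)C(N)=O>>[O:4]=[CH2:6].C#[C:5][C:9](=O)C(N)=O`, C5 is the inner carbon of a terminal alkyne, C6 is the methylene carbon bonded to it, O4 is the ester oxygen on C6, and C9 is the ester carbonyl carbon, which also bears the carbonyl carbon of a primary amide. The steps of one class all share one pattern of changing bonds between the same elements; in this step a carbon-carbon bond forms, a carbon-carbon bond breaks, a carbon-oxygen bond breaks and a carbon-oxygen single bond becomes a double bond; the members are steps that start from one molecule, taken from two public data sets and computed anew. Of a structure only the changing bonds, and which of them have an atom in common, decide on membership; 10 non-hydrogen atoms is the largest member's size.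

C5 bears no hydrogen, and its triple bond runs to the terminal carbon, which bears the one alkyne hydrogen. C6 bears two hydrogens besides C5 and O4. O4 is bonded to C6 and C9 alone. C9 bears a doubly bonded oxygen besides O4 and the amide carbonyl carbon, so two carbonyl groups stand side by side. C5 and C9 stand three bonds apart along the chain, through C6 and O4. Two bonds break, C6-C5 and C9-O4, and C9-C5 forms in the same step, and C6-O4 rises to a double bond. At the saddle point, C5, C6, O4 and C9 form a ring of four atoms. Formaldehyde is one product, its carbon C6 carrying the two hydrogens and O4 as carbonyl oxygen. In the other product C9 is a ketone carbon, bearing the ethynyl group and the amide carbonyl carbon.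

B3LYP-D3(BJ)/def2-SVP, gas phase, for energies, geometries and harmonic frequencies alike; in this class one molecule passes through the saddle point, and both barriers count from the minimum at the reactant end of the path. The zero-point energy is the vibrational energy left at absolute zero; the saddle point's share less the starting point's is added to the electronic barrier. This step's barrier is 71.1 kcal/mol in electronic energy and 67.9 kcal/mol with zero-point energy: a correction of -3.2 kcal/mol. Over 101 counted steps of the class: a median correction of -3.2 kcal/mol, -4.4 kcal/mol to -2.2 kcal/mol for four in five; this step's correction lies inside that range. On a further step of the class take 3.2 kcal/mol off the electronic barrier and keep a margin of 1.2 kcal/mol: that held in at least four of five counted steps. Applied here the rule yields 67.9 kcal/mol, the calculation 67.9 kcal/mol; that leaves 0.0 kcal/mol, which is inside the margin.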